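Which bonds does the step `COC(=O)[C:7](C#N)=[N+:5]=[N-:2].C[CH:4]=[CH2:8]>>COC(=O)[C@:7]1(C#N)[N:5]=[N:2][CH2:8][C@@H:4]1C` make, and what stands on each side of it?

C7 carries a methyl ester group and a cyano group and is doubly bonded to N5, which bears a formal positive charge and is doubly bonded to N2, the end nitrogen, with its formal negative charge; in the other molecule, propene, C4 carries a methyl group and one hydrogen, and C8 is the methylene end, doubly bonded to C4.

As drawn, from left to right, this step is a 1,3-dipolar cycloaddition of a diazo compound to an alkene.

Two bonds form: C7-C4 joins the carbon bearing the ester and cyano groups to the methyl-bearing alkene carbon, and N2-C8 joins the end nitrogen to the methylene end. C4-C8 drops to a single bond, and C7-N5 drops to a single bond. The product is one molecule with a five-membered ring of three carbons and two nitrogens, in the sequence C7, N5, N2, C8, C4. N5 and N2 are joined there by a double bond and carry no formal charge. C7 and C4 are both drawn with a defined configuration.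

By reaction energy is meant the difference between the separate, relaxed molecules of the two sides; the comparison is of electronic energies in the gas phase; both levels are run on one set of geometries, from B3LYP-D3(BJ)/def2-SVP. The reaction energy of this step is -23.5 kcal/mol at B3LYP-D3(BJ)/def2-SVP, -29.0 kcal/mol at ωB97M-V/def2-TZVP: the reaction energy shifts by -5.5 kcal/mol. In this class, with 719 steps counted, the shift has its median at -5.9 kcal/mol; -7.4 kcal/mol to -4.4 kcal/mol holds eight of ten; this step is among those counted and lies inside that span. For a further step of this class, the estimate of the reaction energy at ωB97M-V/def2-TZVP is the value at B3LYP-D3(BJ)/def2-SVP less 5.9 kcal/mol, give or take 1.5 kcal/mol, as far as that span reaches from the median; such a margin covers the move from one level to the other and says nothing of the error left at the second. This step by the rule: -23.5 kcal/mol less 5.9 kcal/mol comes to -29.4 kcal/mol, against -29.0 kcal/mol at ωB97M-V/def2-TZVP; the difference, 0.4 kcal/mol, is inside the margin.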